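`CC[C:4](C(=O)OC)=[N+:6]=[N-:3].Br[C:2]#[CH:7]`

I start with the drawing. C4 carries an ethyl group and a methyl ester, and the ester's carbonyl carbon is bonded straight to C4. C4 is double-bonded to N6, and N6 is double-bonded to the end nitrogen, N3. N6 bears a positive formal charge and N3 a negative one. The other partner is small. C2 carries a bromine, C7 carries a hydrogen, and a triple bond joins the two. The bromine is the only group besides hydrogen on that partner. I write the step down: `CC[C:4](C(=O)OC)=[N+:6]=[N-:3].Br[C:2]#[CH:7]>>CC[C@@:4]1(C(=O)OC)[N:6]=[N:3][CH:7]=[C:2]1Br`.

As drawn, from left to right, this step is a 1,3-dipolar cycloaddition of a diazo compound to an alkyne.

Now I count what must change. C4-C2 forms. N3-C7 forms. Those are two new bonds, so C4 ends up with four single bonds: to the ethyl carbon, the ester carbon, N6 and C2. C4-N6 drops to a single bond. C2-C7 is drawn triple on the left and double on the right. The bromine stays on C2, the hydrogen stays on C7, and the ester stays on C4. The formal charges are gone from the right-hand side. The drawn product holds a five-membered ring of two nitrogens and three carbons.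

I follow this along the path, from the left side to the right. The path runs in one stage. I need two conventions to read it. Here the level is B3LYP-D3(BJ)/def2-SVP in the gas phase, energies are told in electronic energy and a barrier is measured from the complex of the two partners, save where something else is named. Also, by bond order is meant the Wiberg bond order in the IAO basis, by charge the IAO charge.

I take the pairs C4 with C2 and N3 with C7, and I watch them. What do the distances C4-C2 and N3-C7 read, and what is the energy, at a point on the climb? At 26% of the stretch of the path in which the bonds change, the electronic energy at B3LYP-D3(BJ)/def2-SVP in the gas phase is 17.4 kcal/mol above the complex of the two partners, with C4-C2 at 2.36 Å (bond order 0.21), N3-C7 at 2.32 Å (0.21).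

Where does the transition state lie? 32% of the stretch of the path in which the bonds change lies before the transition state. How far have the two forming bonds come at it? The two forming bonds have made 26% of their change in bond order at the transition state, on average: by that measure (under 40% early, over 60% late) it is early; where it lies on the way, in per cent of the stretch, is another measure. How high is it? The calculation gives an 18.0 kcal/mol barrier at B3LYP-D3(BJ)/def2-SVP in the gas phase, in electronic energy, above the complex of the two partners. Next to that stands a 20.4 kcal/mol barrier at ωB97M-V/def2-TZVP//B3LYP-D3(BJ)/def2-SVP in the gas phase, in electronic energy, above the complex of the two partners.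

I go past the saddle point now and return to the same two pairs. What do C4-C2 and N3-C7 show toward the right-hand side of the path? At 97% of the stretch of the path in which the bonds change, the electronic energy at B3LYP-D3(BJ)/def2-SVP in the gas phase is 35.5 kcal/mol below the complex of the two partners, with C4-C2 at 1.58 Å (bond order 0.94), N3-C7 at 1.56 Å (1.00). The path goes on beyond the point at 97% of that stretch: the energy there is still 9.5 kcal/mol above the minimum at the product end of the path. The step comes to a -45.0 kcal/mol reaction energy at B3LYP-D3(BJ)/def2-SVP in the gas phase, in electronic energy, between the minima at the two ends of the path.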